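Let us start from what the forecaster had in front of it: the structures, the bonds that change, the level of theory and the medium, and no number of any kind from the calculation. We put the same thing on the board: `O=C1CC[N+:4](=[CH2:5])[N-:9]1.Clc1cccc(C[C:3]#[CH:2])c1>>O=C1CC[N:4]2[CH2:5][C:3](Cc3cccc(Cl)c3)=[CH:2][N:9]12`. The step drawn here, read from left to right, is a 1,3-dipolar cycloaddition of an azomethine imine to an alkyne. Partner A is `[CH2:5]=[N+:4]1CCC(=O)[N-:9]1`, which bears N4, C5 and N9, and partner B is `[CH:2]#[C:3]Cc1cccc(Cl)c1`, which bears C2 and C3.

Let us read the drawing slowly. Partner A is a five-membered ring that holds a carbonyl group and two neighbouring nitrogens. N4 carries the formal positive charge and a double bond to the methylene carbon C5. N9 stands next to the carbonyl carbon and carries the formal negative charge. In partner B the triple bond joins the terminal carbon C2 to C3, and C3 bears a methylene arm that leads to a chlorophenyl ring. Reading across the arrow, C5-C3 and N9-C2 form, and C5-N4 drops to a single bond. On the right, C3-C2 is drawn as a double bond. The product drawing shows two five-membered rings that share a nitrogen-nitrogen bond.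

Now we follow the forecaster from these structures. The forecaster reasoned that an alkyne should react somewhat less readily than a similarly substituted alkene, but it judged azomethine imines to be quite reactive dipoles. From those two points the forecaster guessed one figure for the barrier. The forecaster expected a strongly exothermic step with a stable bicyclic product. It reasoned that the transition state should therefore sit early, with both forming bonds still long. The forecaster reasoned that the lone pair on N9 would be partly delocalized into the adjacent carbonyl, and it mistakenly concluded that C5 should be the more nucleophilic end, which in an azomethine imine is the terminal nitrogen, here N9. The forecaster guessed a distance for C5-C3, and it guessed a clearly longer one for N9-C2.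

Now we turn to what the calculation finds. The path has a single stage, and its saddle point has a single imaginary frequency of 415i cm-1. At the carbon end of the new ring the optimised structure has C5-C3 measuring 2.20 Å at the transition state; the forecast of 2.20 Å for C5-C3 was exactly right, which counts as a hit. At the nitrogen end we find N9-C2 measuring 2.22 Å. The forecast of 2.45 Å for N9-C2 was 0.23 Å too long. For scale, we write beside them the finished ring, with C5-C3 measuring 1.52 Å at the product end of the path and N9-C2 measuring 1.39 Å.

Lengths are one measure, and we want a second. Charges are IAO charges and bond orders are Wiberg bond orders in the IAO basis, at B3LYP-D3(BJ)/def2-SVP. The saddle point has a bond order of 0.34 for C5-C3 at the transition state and a bond order of 0.28 for N9-C2. The same structure has a bond order of 1.40 for C5-N4 and a bond order of 2.49 for C3-C2. C5-C3 has covered 33% of the way to its product bond order, and N9-C2 has covered 26% of the way to its product bond order. On average the two forming bonds stand at 30% of their change in bond order. The calculation also assigns a synchronicity of 0.88 at the transition state. The blind forecast that the transition state would be early holds: the transition state is early.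

What about the charge on the reacting atoms? On partner A we compare -0.22 e on C5 at the reactant end of the path with -0.17 e on C5 at the transition state. The second pair to compare is -0.34 e on N9 at the reactant end of the path and -0.28 e on N9 at the transition state. Between the molecules, partner A has given up 0.03 e of charge at the transition state, and partner B has taken up 0.03 e of charge at the transition state.

For energies we need one convention on the board: unless something else is named, an energy here is an electronic energy at ωB97M-V/def2-TZVP on geometries from B3LYP-D3(BJ)/def2-SVP in the gas phase and a barrier is counted from the separated molecules. On the orbital side we place the HOMO of partner A at -6.2 eV at B3LYP-D3(BJ)/def2-SVP and the LUMO of partner A at -1.7 eV at B3LYP-D3(BJ)/def2-SVP. Beside them stand the HOMO of partner B at -6.8 eV at B3LYP-D3(BJ)/def2-SVP and the LUMO of partner B at -0.7 eV at B3LYP-D3(BJ)/def2-SVP. Pairing them across the two molecules, the gap from the HOMO of partner B to the LUMO of partner A at B3LYP-D3(BJ)/def2-SVP, 5.1 eV, is smaller than the gap from the HOMO of partner A to the LUMO of partner B at B3LYP-D3(BJ)/def2-SVP, 5.5 eV.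

What does it cost to bend each molecule into its saddle-point shape? The electronic distortion energy of partner A at B3LYP-D3(BJ)/def2-SVP in the gas phase, 12.3 kcal/mol, is larger than that of partner B, 10.1 kcal/mol. Set against that stands an electronic interaction energy of -18.1 kcal/mol between the two distorted partners at the transition state at B3LYP-D3(BJ)/def2-SVP in the gas phase. Across the whole step we write down a reaction energy of -60.2 kcal/mol at ωB97M-V/def2-TZVP//B3LYP-D3(BJ)/def2-SVP in the gas phase, in electronic energy, between the separate, relaxed molecules of the two sides.

That leaves the climb itself, the figure we have held back until now. The geometry calculation offers a 4.2 kcal/mol barrier at B3LYP-D3(BJ)/def2-SVP in the gas phase, in electronic energy, above the separated molecules. Our last entry on the board is an 8.7 kcal/mol barrier at ωB97M-V/def2-TZVP//B3LYP-D3(BJ)/def2-SVP in the gas phase, in electronic energy, above the separated molecules. The blind forecast of 17.0 kcal/mol for the barrier in electronic energy above the separated molecules at ωB97M-V/def2-TZVP//B3LYP-D3(BJ)/def2-SVP in the gas phase was 8.3 kcal/mol too high.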